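In `C1[C@@H]2N[C@@H]2[CH2:7][O:3]1>>C1[C@@H]2N[C@@H]2[C-:7]=[O+:3]1.[H][H]`, C7-H7a breaks and C7-H7b breaks. H7a-H7b forms. By its class are meant the steps of two public data sets, computed anew, that share its pattern of bonds formed, broken and changed in order between the same elements. The reactant, `C1[O:3][CH2:7][C@H]2N[C@@H]12`, is a saturated bicycle: a five-membered ring of four carbons and one oxygen, fused along a carbon-carbon edge to a three-membered ring of two carbons and one nitrogen. The nitrogen carries one hydrogen and belongs to the three-membered ring alone. Oxygen O3 stands in the five-membered ring between two methylene carbons. One of these is C7, which carries H7a and H7b and is bonded to O3 and to one of the two carbons of the fused edge. The other methylene carbon bears no label, and its bonds stay as drawn. Each carbon of the fused edge carries one hydrogen and is bonded to the nitrogen. Both departing hydrogens sit on the one carbon C7, and they leave it as a single molecule, `[H][H]`. The O3-C7 bond rises to a double bond. The organic product, `[C-:7]1=[O+:3]C[C@@H]2N[C@H]12`, retains both rings; what is new in it is at C7, which now bears no hydrogen and a formal negative charge, and at O3, which bears a formal positive charge. These two formal charges cancel, and the product is neutral overall. At the saddle point three of the four named atoms, C7, H7a and H7b, form a ring, and O3-C7 lies outside it. Both barriers are electronic energies in the gas phase, counted from the minimum at the reactant end of the path, on geometries from B3LYP-D3(BJ)/def2-SVP. The barrier of this step: 85.9 kcal/mol at B3LYP/def2-SVP; 85.3 kcal/mol at B3LYP-D3(BJ)/def2-SVP; the move, -0.6 kcal/mol. Over 75 steps of the class, computed alike, that change has a median of -0.7 kcal/mol; its middle eight tenths run from -0.9 kcal/mol to -0.5 kcal/mol: this step lies inside that span. A next step of this class computed alike: its barrier at B3LYP/def2-SVP plus the class's median, give or take 0.2 kcal/mol, is what to expect at B3LYP-D3(BJ)/def2-SVP: it held in eight of ten or more of these steps. For this step the sum is 85.2 kcal/mol and the barrier at B3LYP-D3(BJ)/def2-SVP 85.3 kcal/mol: 0.1 kcal/mol apart, within the allowance; taken as it is, the barrier at B3LYP/def2-SVP misses that at B3LYP-D3(BJ)/def2-SVP by 0.6 kcal/mol; this step is one of the 75 steps counted.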